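`C[n:4]1[n:3][c:9](-c2ccc(Br)cc2)[o:8][c:1]1=O`

The reactant is a five-membered ring with two neighbouring nitrogen atoms, one ring oxygen and two ring carbons. N4 carries the methyl group and is bonded to N3 and to C1. C1 carries the exocyclic carbonyl oxygen and is bonded to O8 in the ring. C9 carries the aryl ring with its bromine and is bonded to N3 and to O8. The carbonyl carbon C1 has two ring neighbours that are heteroatoms, N4 and O8, and C9 has two as well, N3 and O8. The reaction as drawn is `C[n:4]1[n:3][c:9](-c2ccc(Br)cc2)[o:8][c:1]1=O>>C[N-:4][N+:3]#[C:9]c1ccc(Br)cc1.O=[C:1]=[O:8]`. As drawn, from left to right, this step is a loss of carbon dioxide from a 1,3,4-oxadiazol-2(3H)-one to a nitrile imine. For the bonds, charges are IAO charges and bond orders are Wiberg bond orders in the IAO basis. Two ring bonds break, C9-O8 and N4-C1. O8 stays on C1, and C1-O8 rises to a double bond in the carbon dioxide drawn on the right. N3 stays on C9, and the right-hand side draws the two as a triple bond, with a formal positive charge on N3 and a formal negative charge on N4, which keeps its methyl group. The aryl ring stays on C9 throughout.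

The level is B3LYP-D3(BJ)/def2-SVP in the gas phase and the energies are given in electronic energy, unless something else is named; a barrier is counted from the minimum at the reactant end of the path. Where does the transition state lie? The transition state comes at 54% of the stretch of the path in which the bonds change. The optimised saddle point is the place to look at C9, O8, N4 and C1: at 54% of the stretch of the path in which the bonds change the electronic energy at B3LYP-D3(BJ)/def2-SVP in the gas phase is 55.1 kcal/mol above the minimum at the reactant end of the path, with C9-O8 at 2.47 Å (bond order 0.11), N4-C1 at 1.67 Å (0.61). The climb to this transition state comes out as a 55.1 kcal/mol barrier in electronic energy above the minimum at the reactant end of the path at B3LYP-D3(BJ)/def2-SVP in the gas phase, and beside it stands a 61.4 kcal/mol barrier in electronic energy above the minimum at the reactant end of the path at ωB97M-V/def2-TZVP//B3LYP-D3(BJ)/def2-SVP in the gas phase.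

How far have the two breaking bonds come in bond order at the transition state? The two breaking bonds have made 68% of their change in bond order at the transition state, on average: by that measure (under 40% early, over 60% late) it is late; where it lies on the way, in per cent of the stretch, is another measure. Between C9-O8 and N4-C1, which has moved on at that point? At the transition state, N4-C1 is less advanced than C9-O8. Do C9-O8 and N4-C1 change together or one after the other? Along the path C9-O8 changes before N4-C1. On the stretch itself, C9-O8 is half changed at 27% of the stretch of the path in which the bonds change, and N4-C1 is half changed at 57% of that stretch. Along the path the bonds change in one stage.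

The computed path then turns to C9, O8, N4 and C1 once more: at 97% of the stretch of the path in which the bonds change the electronic energy at B3LYP-D3(BJ)/def2-SVP in the gas phase is 48.8 kcal/mol above the minimum at the reactant end of the path, with C9-O8 at 2.92 Å (bond order 0.01), N4-C1 at 2.22 Å (0.14). In the calculation, the point at 97% of that stretch is not the path's end: its energy stands 5.9 kcal/mol above the minimum at the product end of the path. The calculation gives a reaction energy of 42.9 kcal/mol in electronic energy between the minima at the two ends of the path at B3LYP-D3(BJ)/def2-SVP in the gas phase.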